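Three groups sit on the reacting atoms of this step as drawn: `COC(OC)/[C:9](=[N:2]\C)[C:1](C)=[N+:5]=[N-:6]>>COC(OC)[c:9]1[n:2](C)[n:6][n:5][c:1]1C`. As drawn, from left to right, this step is a ring closure of an alpha-diazoimine to a 1,2,3-triazole. On the left, N2 bears a methyl group and is joined by a double bond to C9. C9 bears a carbon with two methoxy groups and one hydrogen, and its remaining bond runs to C1. C1 bears the second methyl group and is doubly bonded to N5, which is doubly bonded to N6. N5 carries a formal positive charge and N6 a formal negative charge. The imine double bond is drawn with the methyl group of N2 on the same side as the methoxy-bearing carbon and opposite C1. The atoms N2, C9, C1, N5 and N6 make an open chain of five atoms, with N2 and N6 at its ends, and none of these five bears a hydrogen. The one bond drawn as new is N2-N6, which joins the two ends of the chain. C9-C1, drawn single on the left, gains double-bond character, and N2-C9 and C1-N5, drawn double on the left, drop to single bonds. Reactant and product are isomers, and each substituent stays on the atom that carried it. The product is neutral at every atom as drawn and holds a five-membered ring of C9, N2, N6, N5 and C1. Electronic energies in the gas phase, barriers from the reactant at its lowest located minimum; both levels on geometries from B3LYP-D3(BJ)/def2-SVP. Between B3LYP-D3(BJ)/def2-SVP and B3LYP-D3(BJ)/def2-TZVP this step's barrier moves by +1.8 kcal/mol: from 6.5 kcal/mol to 8.3 kcal/mol. In its class, 64 steps computed alike, the same change comes to +1.0 kcal/mol in the median and to between +0.4 kcal/mol and +1.3 kcal/mol in eight of ten: this step lies over the upper end of that span. In eight of ten or more of these steps the class's median, added to the barrier at B3LYP-D3(BJ)/def2-SVP, gave the barrier at B3LYP-D3(BJ)/def2-TZVP to within 0.6 kcal/mol: on a next step of the class computed alike allow for that much. This step's own sum, 7.5 kcal/mol, misses its barrier at B3LYP-D3(BJ)/def2-TZVP by 0.8 kcal/mol: more than the allowance.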